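`c1ccc(-c2cn(nc2)C)cc1-c1ncc(cn1)-c1cn[n:5]([C@H:3]2[CH2:2][N:1]([C:9]([CH3:8])=O)[CH2:7][CH2:4][CH2:6]2)c1`

Look first at what flanks the moving part: an acetyl group sits on N1, and a pyrazole ring is bonded through N5 to C3, with C2 lying between C3 and N1. Beyond that pyrazole, a pyrimidine ring, a benzene ring and a second pyrazole carrying a methyl group run outward.

`c1ccc(-c2cn(nc2)C)cc1-c1ncc(cn1)-c1cn[n:5]([C@H:3]2[CH2:2][N:1]([C:9]([CH3:8])=O)[CH2:7][CH2:4][CH2:6]2)c1`

The moving part is the ring C7-C4-C6-C3-C2-N1, closed by the bond from N1 to C7. No bond forms or breaks: this is a piperidine ring moving out of its chair. Where does the pyrazole stand at the start? In the chair, N5 on C3 is axial. The source of both geometries and energies is a neural network potential named OrbMol v2. Before you read the outcome, follow the forecast made from the drawing alone.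

The forecaster began at N1, where the acetyl group held the nitrogen almost flat, which eased that end of the ring and removed some of the torsional cost of distortion, and the barrier was placed a little below that of a plain saturated ring. The pyrazole, one carbon away from N1 on the far side of C2, was judged to escape the hard clash between the amide plane and a substituent on the carbon next to nitrogen. Its main penalty in the starting chair was taken to be an axial contact with a hydrogen across the ring, which the aromatic ring could ease by turning, leaving little strain. The forecaster reasoned that a twist-boat could release part of that strain by moving the pyrazole to a pseudo-equatorial place, bringing the end point down compared with an ordinary twist form. The flat nitrogen was thought to help further, and the acetyl oxygen was allowed a weak contact with a pyrazole hydrogen. The distant aryl and pyrimidine portion was treated as a spectator, and the amide was expected to stay flat without rotating.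

Now turn to the calculation. From the chair the ring passes to a boat-like form. The scale is gas-phase electronic energy, from the starting form. The path crosses a saddle point 9.1 kcal/mol above the start. The path was traced from a single initial conformer. For the barrier the forecast was 9.5 kcal/mol, 0.4 kcal/mol too high. The step ends 7.5 kcal/mol above its start. For end minus start the guess came to 4.0 kcal/mol, 3.5 kcal/mol too low. The crossing costs 1.6 kcal/mol for the reverse step.

Does the amide nitrogen hold its shape along the way? The total of the bond angles around N1 is about 360° in the chair, 360° at the transition state and about 360° in the boat-like form. The departure from flat about C9-N1 measures about 0° in the transition state. The potential imitates ωB97M-V/def2-TZVPD. Which of the two chairs lies lower? Whether this chair is the lower of the two was not computed. The step stops before the other chair, which was left out.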